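The forecaster reasoned that this step should be an acyl shift within one molecule, with the acetyl carbon moving from one nitrogen to another. Let us put the reactant `C/[N:8]=[C:3](\N)[N:5](O)[C:9](C)=O` on the board beside the product `C[N:8]([C:9](C)=O)/[C:3](N)=[N:5]/O`. C9 is the acetyl carbon, and it starts on N5, the nitrogen that carries the hydroxyl group. N8 is the nitrogen that carries the methyl group, and C3 sits between the two nitrogens. N5-C9 breaks and C9-N8 forms. The double bond drawn between C3 and N8 in the reactant stands between C3 and N5 in the product. C9, N5, C3 and N8 make up a ring of four atoms, and the shift has to pass through it.

What did the forecaster make of that ring? The forecaster argued that a ring this small should be costly to reach. It reasoned that C9 would have to become roughly tetrahedral while partly bonded to both nitrogens. Two things were expected to help. The forecaster thought that the lone pair on N8 could attack the carbonyl carbon as a nucleophile would. It reasoned that the hydroxyl group on N5 should make that nitrogen a fair leaving group, and that the bond from N5 to the acetyl group should be weaker than an ordinary amide bond. The forecaster expected the step to release some energy, and it thought that this would take a little off the climb. Weighing the cost of the ring against these helps, the forecaster expected the ring to count for more in the barrier.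

On the geometry, the forecaster pictured two partial bonds to C9 that should be stretched beyond single bonds and close to each other in length. It reasoned that the breaking bond would stay slightly the shorter of the two, since cleavage should trail a little. From this near symmetry, and from a double bond that should be only partly shifted, the forecaster concluded that the saddle point would lie in the middle of the path.

Now we turn to the calculation, geometry to begin with. The reactant end has an N5-C9 distance of 1.41 Å at the reactant end of the path, and at the other end the calculation gives a C9-N8 distance of 1.39 Å at the product end of the path. Between them, the located saddle point shows C9-N8 at 1.81 Å and N5-C9 at 1.68 Å at the transition state, and it carries a single imaginary frequency of 262i cm-1. We can also ask which stretch the mode is made of: of the stretching of the two forming and breaking bonds in the imaginary mode, C9-N8 makes up 69%.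

How far has each bond changed? A word on definitions: the charges are IAO charges and the bond orders are of Wiberg's kind, in the IAO basis, at B3LYP-D3(BJ)/def2-SVP. The calculation gives a C9-N8 bond order of 0.49 at the transition state and an N5-C9 bond order of 0.62. Along the bridge it gives an N5-C3 bond order of 1.25 and a C3-N8 bond order of 1.41. As a measure of progress, on average the two forming and breaking bonds stand at 43% of their change in bond order, and N5-C9 and C9-N8 are about equally far along at the transition state. For the charges, the calculation gives a charge of -0.05 e on N5 at the reactant end of the path and a charge of -0.35 e on N8. At the saddle point it gives a charge of -0.15 e on N5 at the transition state and a charge of -0.28 e on N8.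

Next come the energies, and for them a convention: the level is ωB97M-V/def2-TZVP//B3LYP-D3(BJ)/def2-SVP in the gas phase and the energies are given in electronic energy, unless something else is named; a barrier is counted from the minimum at the reactant end of the path. According to the calculation, the same saddle point gives a barrier in electronic energy above the minimum at the reactant end of the path in the gas phase of 22.7 kcal/mol at B3LYP-D3(BJ)/def2-SVP, 24.8 kcal/mol at M06-2X/def2-TZVP and 23.0 kcal/mol at ωB97M-V/def2-TZVP. For the whole step the calculation gives a reaction energy of -15.2 kcal/mol in electronic energy between the minima at the two ends of the path at ωB97M-V/def2-TZVP//B3LYP-D3(BJ)/def2-SVP in the gas phase.

We can now go through the items one at a time. On the height of the barrier: the blind forecast of 35.0 kcal/mol for the barrier in electronic energy above the minimum at the reactant end of the path at ωB97M-V/def2-TZVP//B3LYP-D3(BJ)/def2-SVP in the gas phase came out 12.0 kcal/mol too high. On the new bond: the blind forecast of 1.90 Å for C9-N8 at the transition state came out 0.09 Å too long, which counts as a hit. On the bond to N5: the forecast of 1.80 Å for N5-C9 came out 0.12 Å too long, which counts as a hit. On the place of the saddle point along the path: the blind forecast that the transition state would be central holds: the saddle point is central.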